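`COc1cccc([C:10]2=[C:9](F)[C:4](=[O:7])[C:3](=[O:1])[O:5]2)c1`

The reactant is built around a five-membered ring of four carbons and one oxygen, O5. C3 carries the carbonyl oxygen O1 and is bonded to both O5 and C4. C4 carries the carbonyl oxygen O7 and is joined to C9, which bears the fluorine. C9 is double-bonded to C10, which bears the aryl ring with its methoxy group and closes the ring through O5. The reaction as drawn is `COc1cccc([C:10]2=[C:9](F)[C:4](=[O:7])[C:3](=[O:1])[O:5]2)c1>>COc1cccc([C:10]([C:9](F)=[C:4]=[O:7])=[O:5])c1.[C-:3]#[O+:1]`. As drawn, from left to right, this step is a loss of carbon monoxide from a furan-2,3-dione to an alpha-oxoketene.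

Two bonds break, both at C3: O5-C3 and C3-C4. C3 departs with O1 as carbon monoxide, and C3-O1 rises to a triple bond. In the open chain that remains, O5-C10 rises to a double bond, C4-C9 rises to a double bond and C9-C10 drops to a single bond. C9, with its fluorine, now stands between the carbonyl carbon C10 and the ketene carbon C4. How high does the saddle point of this step lie above the reactant, and what is the energy change from end to end? How far do these two numbers differ from one level of theory to another?

The saddle point and the minima on both sides were optimised at B3LYP-D3(BJ)/def2-SVP, and every other level is a single point on those geometries. The setting, unless another is named: electronic energy, B3LYP-D3(BJ)/def2-SVP, the gas phase, with a barrier measured from the reactant at its lowest located minimum. For the step itself, the calculation gives a barrier of 36.4 kcal/mol at B3LYP-D3(BJ)/def2-SVP in the gas phase, in electronic energy, above the reactant at its lowest located minimum. The overall change comes to a 31.6 kcal/mol reaction energy at B3LYP-D3(BJ)/def2-SVP in the gas phase, in electronic energy, between the separate, relaxed molecules of the two sides.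

The survey starts with the two levels whose names open like that of the geometry's level, each with another basis set; the remaining three come one functional after another. The first single point yields a barrier of 35.1 kcal/mol at B3LYP/6-31G(d)//B3LYP-D3(BJ)/def2-SVP in the gas phase, in electronic energy, above the reactant at its lowest located minimum. Beside it stands a 28.1 kcal/mol reaction energy at B3LYP/6-31G(d)//B3LYP-D3(BJ)/def2-SVP in the gas phase, in electronic energy, between the separate, relaxed molecules of the two sides. Set against B3LYP-D3(BJ)/def2-SVP, B3LYP/6-31G(d)//B3LYP-D3(BJ)/def2-SVP lowers the barrier, counted from the reactant at its lowest located minimum, by 1.3 kcal/mol; both barriers are in electronic energy in the gas phase.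

The next basis set brings a barrier of 32.6 kcal/mol at B3LYP-D3(BJ)/def2-TZVP//B3LYP-D3(BJ)/def2-SVP in the gas phase, in electronic energy, above the reactant at its lowest located minimum. Its companion for the whole step is a 25.4 kcal/mol reaction energy at B3LYP-D3(BJ)/def2-TZVP//B3LYP-D3(BJ)/def2-SVP in the gas phase, in electronic energy, between the separate, relaxed molecules of the two sides. Set against B3LYP-D3(BJ)/def2-SVP, B3LYP-D3(BJ)/def2-TZVP//B3LYP-D3(BJ)/def2-SVP lowers the barrier, counted from the reactant at its lowest located minimum, by 3.8 kcal/mol; both barriers are in electronic energy in the gas phase.

Keeping the basis set of the optimisation and changing the functional brings a barrier of 44.2 kcal/mol at PBE0-D3(BJ)/def2-SVP//B3LYP-D3(BJ)/def2-SVP in the gas phase, in electronic energy, above the reactant at its lowest located minimum. The whole step here comes to a 39.8 kcal/mol reaction energy at PBE0-D3(BJ)/def2-SVP//B3LYP-D3(BJ)/def2-SVP in the gas phase, in electronic energy, between the separate, relaxed molecules of the two sides. Set against B3LYP-D3(BJ)/def2-SVP, PBE0-D3(BJ)/def2-SVP//B3LYP-D3(BJ)/def2-SVP raises the barrier, counted from the reactant at its lowest located minimum, by 7.8 kcal/mol; both barriers are in electronic energy in the gas phase.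

The last two levels change both functional and basis set. The first of them returns a barrier of 33.8 kcal/mol at M06-2X/6-311+G(d,p)//B3LYP-D3(BJ)/def2-SVP in the gas phase, in electronic energy, above the reactant at its lowest located minimum. For the whole step it returns a 23.7 kcal/mol reaction energy at M06-2X/6-311+G(d,p)//B3LYP-D3(BJ)/def2-SVP in the gas phase, in electronic energy, between the separate, relaxed molecules of the two sides. Set against B3LYP-D3(BJ)/def2-SVP, M06-2X/6-311+G(d,p)//B3LYP-D3(BJ)/def2-SVP lowers the barrier, counted from the reactant at its lowest located minimum, by 2.6 kcal/mol; both barriers are in electronic energy in the gas phase.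

The second of them returns a barrier of 33.8 kcal/mol at ωB97M-V/def2-TZVP//B3LYP-D3(BJ)/def2-SVP in the gas phase, in electronic energy, above the reactant at its lowest located minimum. For the whole step there remains a 23.5 kcal/mol reaction energy at ωB97M-V/def2-TZVP//B3LYP-D3(BJ)/def2-SVP in the gas phase, in electronic energy, between the separate, relaxed molecules of the two sides. Set against B3LYP-D3(BJ)/def2-SVP, ωB97M-V/def2-TZVP//B3LYP-D3(BJ)/def2-SVP lowers the barrier, counted from the reactant at its lowest located minimum, by 2.6 kcal/mol; both barriers are in electronic energy in the gas phase.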